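Begin with what is drawn. The diazo compound `COC(=O)[C:1](C)=[N+:6]=[N-:4]` has a chain of three atoms, C1, N6 and N4, that will enter the new ring. C1 bears a methyl group and a methyl ester group, N6 stands in the middle, and N4 at the far end bears no substituent at all. The alkyne `c1cncc(C[C:3]#[CH:7])c1` differs at its two ends: C3 bears a pyridylmethyl arm, while C7 bears one hydrogen.

What has to be known first is which end meets which. Two orientations exist. One path goes by the name substituted carbon at nitrogen: `COC(=O)[C:1](C)=[N+:6]=[N-:4].c1cncc(C[C:3]#[CH:7])c1>>COC(=O)[C@@:1]1(C)[N:6]=[N:4][C:3](Cc2cccnc2)=[CH:7]1`. Here C1-C7 forms and N4-C3 forms, which puts N4 on the carbon that holds the arm. The other goes by the name substituted carbon at carbon: `COC(=O)[C:1](C)=[N+:6]=[N-:4].c1cncc(C[C:3]#[CH:7])c1>>COC(=O)[C@@:1]1(C)[N:6]=[N:4][CH:7]=[C:3]1Cc1cccnc1`. Here C1-C3 forms and N4-C7 forms, which puts C1 on the carbon that holds the arm. In both drawn products a ring of five atoms closes, C1-N6 drops to a single bond, and the triple bond between C3 and C7 becomes a double bond.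

What would one say from these structures alone? The forecaster reasoned that C1 and C3 were the two most encumbered atoms of the pair. The forecaster expected that the arm on C3 would have to brush past the methyl and ester groups if these two atoms bonded. The forecaster thought that the other orientation would keep the substituents on opposite corners of the forming ring. The forecaster argued that the carbon end of the diazo unit should prefer C7, the exposed alkyne carbon where overlap should be easiest. The forecaster judged that the electronic effect of the alkyl substituent would point the same way. The forecaster expected that the substituted carbon at nitrogen path would have the lower barrier.

The setting, unless another is named: electronic energy, ωB97M-V/def2-TZVP//B3LYP-D3(BJ)/def2-SVP, the gas phase, with a barrier measured from the separated molecules. On the two barriers, the blind forecast that the substituted carbon at nitrogen path would have the lower barrier does not hold: the barrier in electronic energy above the separated molecules at ωB97M-V/def2-TZVP//B3LYP-D3(BJ)/def2-SVP in the gas phase on the substituted carbon at carbon path, 16.4 kcal/mol, and that on the substituted carbon at nitrogen path, 15.8 kcal/mol, are about the same.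

A sceptic still wants the size of the gap. How wide is it? The barrier in electronic energy above the separated molecules at ωB97M-V/def2-TZVP//B3LYP-D3(BJ)/def2-SVP in the gas phase of the substituted carbon at nitrogen path and that of the substituted carbon at carbon path lie 0.6 kcal/mol apart, which counts as about the same. Does a gap of that size allow a ruling between the two orientations? The substituted carbon at nitrogen path and the substituted carbon at carbon path lie too close to name a winner.

The energies alone leave open what the two transition states look like, and that needs a measure of bonding. By bond order is meant the Wiberg bond order in the IAO basis, by charge the IAO charge, at B3LYP-D3(BJ)/def2-SVP. Where on the way from the separated molecules to the ring do these structures stand? The transition state is early in both paths.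

How far has each new bond come? Take the substituted carbon at nitrogen path with its two bonds. C1-C7 has covered 31% of the way to its product bond order at the transition state of the substituted carbon at nitrogen path, and N4-C3 has covered 26% of the way to its product bond order. The other orientation poses the same question for its own pair. C1-C3 has covered 29% of the way to its product bond order at the transition state of the substituted carbon at carbon path, and N4-C7 has covered 29% of the way to its product bond order. Do those two bonds differ at that point? At the transition state of the substituted carbon at carbon path, C1-C3 and N4-C7 are about equally far along.

A further question concerns the charges on the four atoms that make the new bonds. C1 bears the same two groups on both paths. The charge on C1 at the transition state of the substituted carbon at carbon path, -0.03 e, is more negative than that at the transition state of the substituted carbon at nitrogen path, 0.00 e. At the other end of the chain, the calculation has a charge of -0.06 e on N4 at the transition state of the substituted carbon at carbon path beside a charge of -0.08 e on N4 at the transition state of the substituted carbon at nitrogen path. On the alkyne, the terminal carbon shows a charge of -0.24 e on C7 at the transition state of the substituted carbon at carbon path beside a charge of -0.24 e on C7 at the transition state of the substituted carbon at nitrogen path. The carbon with the arm shows a charge of -0.06 e on C3 at the transition state of the substituted carbon at carbon path beside a charge of -0.05 e on C3 at the transition state of the substituted carbon at nitrogen path.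

What of the far end of each path, the rings `COC(=O)[C@]1(C)C=C(Cc2cccnc2)N=N1` and `COC(=O)[C@@]1(C)N=NC=C1Cc1cccnc1`? The reaction energy in electronic energy between the separate, relaxed molecules of the two sides at ωB97M-V/def2-TZVP//B3LYP-D3(BJ)/def2-SVP in the gas phase on the substituted carbon at nitrogen path, -50.6 kcal/mol, is higher than that on the substituted carbon at carbon path, -52.1 kcal/mol.

One check remains: do the two barriers look different when the energies come from the method that supplied the geometries? The barrier in electronic energy above the separated molecules at B3LYP-D3(BJ)/def2-SVP in the gas phase on the substituted carbon at carbon path, 10.8 kcal/mol, and that on the substituted carbon at nitrogen path, 10.9 kcal/mol, are about the same.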